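`C1=[N:8][C@H:6]2C[C@H]2O1`

Student: How high is the barrier for moving H6 from C6 to N8 in `C1=[N:8][C@H:6]2C[C@H]2O1`, and how well could one guess it from the drawings alone?

A fair way to answer is to follow somebody who tried just that. The forecaster's opening thought was that this should be a hydrogen shift between two neighbouring atoms. The drawings show that much to anyone. H6 stands on C6, a carbon shared by the three-membered ring and the five-membered ring, and C6 is bonded directly to N8, the doubly bonded nitrogen of the five-membered ring. In the product `C1=[O+][C@@H]2C[C-:6]2[NH:8]1` the hydrogen sits on nitrogen, the carbon carries a formal negative charge, and the ring oxygen carries a formal positive charge. Two bonds change: C6-H6 breaks and N8-H6 forms. The three reacting atoms make a ring of three at the transition state.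

From here the forecaster reasoned that a product with separated charges should lie high above the neutral starting ring. It expected a hydrogen passing between adjacent atoms to go through a tight three-centre arrangement, and it thought that such a passage would be costly in itself. It argued that the unfavourable energy balance should push the saddle point toward the product side, so that the barrier would stand only a small way above the reaction energy. For the geometry, the forecaster expected the bond from carbon to hydrogen to be stretched beyond a normal bond. It expected the bond from nitrogen to hydrogen to be still somewhat longer than a finished one.

Now to the calculation, geometry before energy. The starting ring has C6-H6 measuring 1.09 Å at the reactant end of the path. At the saddle point the calculation gives N8-H6 at 1.14 Å and C6-H6 at 1.47 Å at the transition state, and the path ends with N8-H6 measuring 1.02 Å at the product end of the path. The saddle point carries a single imaginary frequency of 1632i cm-1. In that motion, C6-H6 makes up 69% of the stretching of the two forming and breaking bonds in the imaginary mode, and N8-H6 makes up 31% of the stretching of the two forming and breaking bonds in the imaginary mode. According to the calculation, the path has a single stage.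

Lengths tell one side of the story, and the electrons tell the other. A word on terms: by bond order is meant the Wiberg bond order in the IAO basis, by charge the IAO charge, at B3LYP-D3(BJ)/def2-SVP. The calculation gives a bond order of 0.32 for C6-H6 at the transition state and a bond order of 0.53 for N8-H6. Counted as progress, on average the two forming and breaking bonds stand at 63% of their change in bond order. The charges can be followed on the three reacting atoms. The path starts from C6 with a charge of -0.04 e at the reactant end of the path, H6 with a charge of 0.15 e and N8 with a charge of -0.33 e. The saddle point shows C6 with a charge of -0.28 e at the transition state, H6 with a charge of 0.32 e and N8 with a charge of -0.32 e.

Then comes the energy you asked about, and a convention is needed for it: energies are given in electronic energy at ωB97M-V/def2-TZVP//B3LYP-D3(BJ)/def2-SVP in the gas phase, unless something else is named, and a barrier is counted from the minimum at the reactant end of the path. For the hydrogen shift the calculation gives a barrier of 92.7 kcal/mol in electronic energy above the minimum at the reactant end of the path at ωB97M-V/def2-TZVP//B3LYP-D3(BJ)/def2-SVP in the gas phase. For the whole step it gives a reaction energy of 56.5 kcal/mol in electronic energy between the minima at the two ends of the path at ωB97M-V/def2-TZVP//B3LYP-D3(BJ)/def2-SVP in the gas phase. At this level the barrier stands further above the reaction energy than the forecaster expected.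

That leaves the second part of your question, how the guesses from the drawings compare, item by item. On where the saddle point lies along the path: the blind forecast that the transition state would be late holds: the saddle point is late. On the bond to carbon: the blind forecast of 1.42 Å for C6-H6 at the transition state came out 0.05 Å too short, which counts as a hit. On the bond to nitrogen: the forecast of 1.28 Å for N8-H6 came out 0.14 Å too long, which counts as a hit. On the energy: the blind forecast of 68.0 kcal/mol for the barrier in electronic energy above the minimum at the reactant end of the path at ωB97M-V/def2-TZVP//B3LYP-D3(BJ)/def2-SVP in the gas phase came out 24.7 kcal/mol too low.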